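`C[C:3](=[NH:7])[O:2][CH2:4]/[CH:8]=[CH:5]/c1ccccc1`

With a methyl group on C3 and a phenyl group on C5, the step reads `C[C:3](=[NH:7])[O:2][CH2:4]/[CH:8]=[CH:5]/c1ccccc1>>C[C:3]([NH:7][C@H:5](c1ccccc1)[CH:8]=[CH2:4])=[O:2]`. The step drawn here, read from left to right, is a [3,3]-sigmatropic rearrangement of an allylic imidate to an amide (the Overman type). In the reactant `C[C:3](=[NH:7])[O:2][CH2:4]/[CH:8]=[CH:5]/c1ccccc1`, C3 also carries a double bond to N7, which bears one hydrogen, and a single bond to O2. O2 is bonded to the methylene carbon C4, and C4 is bonded to C8, which bears one hydrogen. C8 and C5 share a trans double bond, and C5 bears one hydrogen as well. The new bond N7-C5 forms and O2-C4 breaks. C3-O2 rises to a double bond and N7-C3 drops to a single bond. C4-C8 rises to a double bond, and C8-C5 drops to a single bond. In the product `[CH2:4]=[CH:8][C@H:5]([NH:7][C:3](C)=[O:2])c1ccccc1`, an amide, C5 is a stereocentre with the configuration as drawn, bonded to N7, C8, the phenyl group and one hydrogen. C4 is now the methylene end of a vinyl group on C5. The structures are the gas-phase ones throughout, and a solvent model is laid on them in single-point calculations; the barriers told here are electronic energies, all at B3LYP-D3(BJ)/def2-SVP; the zero of every barrier is the reactant at its lowest located minimum. This step's barrier stands at 33.7 kcal/mol in the gas phase and at 33.6 kcal/mol in a conductor-like polarizable continuum model of toluene, a shift of -0.1 kcal/mol with the change of medium. Across the 395 steps counted in this class, the barrier shifts by a median of -1.0 kcal/mol, in eight of ten steps by -1.7 kcal/mol to -0.2 kcal/mol; this step belongs to those counted and lies above that span. For a further step that belongs to this class, to get the barrier in the conductor-like model of toluene, take 1.0 kcal/mol off the one in the gas phase, the margin being 0.8 kcal/mol, the farthest that the span runs from its median; no error of a continuum model is in that margin, only the spread of the shift; at 0.8 kcal/mol the margin is over half of the median's 1.0 kcal/mol: the rule says which way the barrier shifts rather than how far. This step's barrier by the rule is 33.7 kcal/mol less 1.0 kcal/mol, which is 32.7 kcal/mol; the calculation in the conductor-like model of toluene gives 33.6 kcal/mol, a distance of 0.9 kcal/mol, outside the margin; the barrier in the gas phase, left as it is, lies 0.1 kcal/mol from the value computed in the conductor-like model of toluene: nearer than the rule's estimate.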